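`O=[C:5]1[O:2][CH2:9][C@H:1]1Cl`

You have two bonds to find, C1-C9 and O2-C5, in this drawing: `O=[C:5]1[O:2][CH2:9][C@H:1]1Cl>>O=[C:5]=[CH:1]Cl.[O:2]=[CH2:9]`. The step drawn here, read from left to right, is a [2+2] cycloreversion of a beta-lactone to a ketene and a carbonyl compound. What is the molecule on the left? It is a four-membered ring of C1, C5, O2 and C9, with C5 carrying a carbonyl oxygen outside the ring. C1 bears a chlorine and one hydrogen and is a stereocentre; C9 is a methylene carbon. What stands on the right? Two separate molecules: a ketene, with the chlorine and the hydrogen on its end carbon C1, and formaldehyde, made of C9 and O2. Which bonds are gone? C1-C9 breaks, and O2-C5 breaks. Which are new? No pair of atoms is joined on the right that was apart on the left; C1-C5 rises to a double bond, and C9-O2 rises to a double bond. In the ketene, C1 is no stereocentre. Reaction energies are differences between the separate, relaxed molecules of the two sides; one set of geometries, optimised at B3LYP-D3(BJ)/def2-SVP, serves both levels; the comparison is of electronic energies in the gas phase. From B3LYP-D3(BJ)/def2-SVP to ωB97M-V/def2-TZVP this step's reaction energy goes from 40.7 kcal/mol to 41.6 kcal/mol: a shift of +0.9 kcal/mol. In this class, with 167 steps counted, the median shift is +1.3 kcal/mol, with eight of ten between 0.0 kcal/mol and +1.8 kcal/mol; this step, one of those counted, lies inside that span. For a further step of this class, the estimate of the reaction energy at ωB97M-V/def2-TZVP is the value at B3LYP-D3(BJ)/def2-SVP plus 1.3 kcal/mol, with a margin of 1.3 kcal/mol, as far as that span reaches from the median; that margin is on the change of level alone. For this step the rule yields 40.7 kcal/mol plus 1.3 kcal/mol, that is 42.0 kcal/mol, where ωB97M-V/def2-TZVP gives 41.6 kcal/mol, a gap of 0.4 kcal/mol, inside the margin.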